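`C[C@@H]1[N:3]=[CH:9][O:8][CH2:5]1`

Two bonds carry this rearrangement: C5-N3 forms and C5-O8 breaks. The starting material is `C[C@@H]1[N:3]=[CH:9][O:8][CH2:5]1`, a five-membered ring in which N3 is doubly bonded to C9, C9 is singly bonded to O8, and O8 holds the methylene carbon C5. The product is `C[C@@H]1[N:3]([CH:9]=[O:8])[CH2:5]1`, a three-membered ring of N3, C5 and the methyl-bearing carbon, with a formyl group on nitrogen. As the structures are drawn, C9-N3 drops to a single bond and O8-C9 rises to a double bond. The methylene carbon simply changes its partner from oxygen to nitrogen, and the carbon that bears the methyl group keeps all its neighbours. At the saddle point the reacting atoms N3, C9, O8 and C5 form a ring of four atoms.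

What does it cost to move C5 across that small ring? And how much does the answer depend on the level at which the energy is taken? The saddle point and the minima on both sides of it were optimised at B3LYP-D3(BJ)/def2-SVP; the other levels are single points on those geometries. A word on conventions comes next: barriers are counted from the minimum at the reactant end of the path; unless something else is named they are given in electronic energy, in the gas phase, at B3LYP-D3(BJ)/def2-SVP.

At the geometry's own level the calculation gives a barrier of 56.7 kcal/mol in electronic energy above the minimum at the reactant end of the path at B3LYP-D3(BJ)/def2-SVP in the gas phase. For the aziridine product against the starting ring it gives a reaction energy of 12.7 kcal/mol in electronic energy between the minima at the two ends of the path at B3LYP-D3(BJ)/def2-SVP in the gas phase.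

What happens when the dispersion correction is left out of the name? The calculation then gives a barrier of 56.9 kcal/mol in electronic energy above the minimum at the reactant end of the path at B3LYP/def2-SVP//B3LYP-D3(BJ)/def2-SVP in the gas phase. Set against the starting value, in electronic energy in the gas phase, the change from B3LYP-D3(BJ)/def2-SVP to B3LYP/def2-SVP//B3LYP-D3(BJ)/def2-SVP moves the barrier, counted from the minimum at the reactant end of the path, by 0.2 kcal/mol, which counts as about the same. The two ends of the path are now separated by a reaction energy of 12.0 kcal/mol in electronic energy between the minima at the two ends of the path at B3LYP/def2-SVP//B3LYP-D3(BJ)/def2-SVP in the gas phase.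

The remaining level differs in both its parts. Here the calculation gives a barrier of 63.8 kcal/mol in electronic energy above the minimum at the reactant end of the path at M06-2X/def2-TZVP//B3LYP-D3(BJ)/def2-SVP in the gas phase, and for the two ends a reaction energy of 13.2 kcal/mol in electronic energy between the minima at the two ends of the path at M06-2X/def2-TZVP//B3LYP-D3(BJ)/def2-SVP in the gas phase. Set against the geometry's own level, in electronic energy in the gas phase, the change from B3LYP-D3(BJ)/def2-SVP to M06-2X/def2-TZVP//B3LYP-D3(BJ)/def2-SVP raises the barrier, counted from the minimum at the reactant end of the path, by 7.2 kcal/mol.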